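In `Cl[C:3]#[N+:2][O-:7].O=C(Oc1ccccc1)[CH:8]=[CH2:9]>>O=C(Oc1ccccc1)[C@H:8]1[O:7][N:2]=[C:3](Cl)[CH2:9]1` the bonds to be made are C3-C9 and O7-C8; none is broken outright, C3-N2 drops to a double bond and C9-C8 drops to a single bond. The step drawn here, read from left to right, is a 1,3-dipolar cycloaddition of a nitrile oxide to an alkene. The nitrile oxide `[O-:7][N+:2]#[C:3]Cl` is a short chain of four heavy atoms: chlorine, C3, N2 and O7. C3 carries the chlorine atom and is joined to N2 by a triple bond. N2 bears a formal positive charge and O7 a formal negative charge, and O7-N2 is drawn as a single bond on both sides of the reaction. The alkene `[CH2:9]=[CH:8]C(=O)Oc1ccccc1` is phenyl acrylate, and its double bond joins C8 and C9. C9 is a methylene end with two hydrogens. C8 bears one hydrogen and the ester group, whose carbonyl carbon is bonded directly to C8 and whose single-bonded oxygen carries the phenyl ring. The pairing as drawn joins the oxygen end of the nitrile oxide to the ester-bearing carbon C8, and its carbon end to the methylene end C9. At the saddle point the reacting atoms C3, N2, O7, C8 and C9 form a ring of five atoms, and the ester carbonyl group is s-cis to the reacting C8-C9 double bond. The product `O=C(Oc1ccccc1)[C@@H:8]1[CH2:9][C:3](Cl)=[N:2][O:7]1` holds a new five-membered ring of O7, N2, C3, C9 and C8, and the formal charges are gone: C3 bears the chlorine atom and a double bond to N2, C9 is a ring methylene, and C8 is a stereocentre bearing the ester group and one hydrogen, drawn as one configuration. Geometries from B3LYP-D3(BJ)/def2-SVP; on them electronic energies in the gas phase, barriers from the complex of the two partners. Counted from the separated molecules this step's barrier at B3LYP-D3(BJ)/def2-SVP is 1.0 kcal/mol: the two first bind to a complex 7.9 kcal/mol below them, and it is from that complex that the climb to the saddle point starts; so the barriers here count from it. Keep basis-set superposition in mind: with a double-zeta basis, partners that sit close use each other's basis functions, so the complex and the saddle point both come out a few kcal/mol too low relative to the separated molecules. +2.8 kcal/mol: by so much this step's barrier moves from B3LYP-D3(BJ)/def2-SVP, 8.9 kcal/mol, to ωB97M-V/def2-TZVP, 11.7 kcal/mol. For that change the class's median is +2.7 kcal/mol over 1,474 steps computed alike; eight of ten lie between +1.7 kcal/mol and +3.5 kcal/mol; this step lies inside that span. In eight of ten or more of these steps the class's median, added to the barrier at B3LYP-D3(BJ)/def2-SVP, gave the barrier at ωB97M-V/def2-TZVP to within 1.0 kcal/mol: on a next step of the class computed alike allow for that much. This step's own sum, 11.6 kcal/mol, misses its barrier at ωB97M-V/def2-TZVP by 0.1 kcal/mol: within the allowance; taken as it is, the barrier at B3LYP-D3(BJ)/def2-SVP misses that at ωB97M-V/def2-TZVP by 2.8 kcal/mol; this step is itself among the 1,474 steps counted.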